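`C/[N:8]=[N+:7](\C)[N-:9]C(=O)C(F)(F)F.Cl[C:2]#[CH:5]`

A student asks: if the trifluoroacetyl group on N9 is swapped for a 4-fluorophenyl group, what happens to the barrier of this ring closure with chloroacetylene?

Let us take it slowly and begin with what is drawn. The trifluoroacetyl member reacts as `C/[N:8]=[N+:7](\C)[N-:9]C(=O)C(F)(F)F.Cl[C:2]#[CH:5]>>C[N:8]1[N:7](C)[N:9](C(=O)C(F)(F)F)[C:2](Cl)=[CH:5]1`, and the 4-fluorophenyl member reacts as `C/[N:8]=[N+:7](\C)[N-:9]c1ccc(F)cc1.Cl[C:2]#[CH:5]>>C[N:8]1[N:7](C)[N:9](c2ccc(F)cc2)[C:2](Cl)=[CH:5]1`. Each starting molecule has a chain of three nitrogens. N8 carries a methyl group, the central N7 carries a methyl group and the formal positive charge, and N9 carries the formal negative charge and the group that varies. In the trifluoroacetyl member, N9 is joined to a carbonyl carbon that bears a trifluoromethyl group. In the 4-fluorophenyl member, N9 is joined to a ring carbon, with fluorine at the opposite corner of that ring. The partner has chlorine on C2 and hydrogen on C5. N8-C5 forms and N9-C2 forms, which closes a five-membered ring, the triple bond C5-C2 becomes a double bond, and the double bond N8-N7 becomes a single bond. The group that varies therefore stands directly on an atom that gains a bond.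

From these structures the forecaster reasoned that N9 supplies the nucleophilic character of the chain. It expected the trifluoroacetyl group to draw the lone pair of N9 into the carbonyl. That should leave N9 a poor nucleophile and should give the starting molecule a stabilization to be given up on cycloaddition. A 4-fluorophenyl ring would conjugate only modestly with N9, and it would leave the nucleophilicity in place. The forecaster concluded that the 4-fluorophenyl member would have the lower barrier. It guessed a definite size for the gap as well.

The level is ωB97M-V/def2-TZVP//B3LYP-D3(BJ)/def2-SVP in the gas phase and the energies are given in electronic energy, unless something else is named; a barrier is counted from the separated molecules. On the order of the two members: the blind forecast that the 4-fluorophenyl member would have the lower barrier does not hold: the barrier in electronic energy above the separated molecules at ωB97M-V/def2-TZVP//B3LYP-D3(BJ)/def2-SVP in the gas phase for the 4-fluorophenyl member, 15.9 kcal/mol, is higher than that for the trifluoroacetyl member, 13.9 kcal/mol. The blind forecast of 4.0 kcal/mol for the gap by which the 4-fluorophenyl member would lie below the other, both barriers taken in electronic energy above the separated molecules at ωB97M-V/def2-TZVP//B3LYP-D3(BJ)/def2-SVP in the gas phase, came out 6.0 kcal/mol too large. With the group swapped, the barrier in electronic energy above the separated molecules at ωB97M-V/def2-TZVP//B3LYP-D3(BJ)/def2-SVP in the gas phase of the 4-fluorophenyl member lies 2.0 kcal/mol above that of the trifluoroacetyl member.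

Now look at the saddle points. The group stands on N9. The next bond to ask about is N9-C2, set beside the other new bond of each member. Within the trifluoroacetyl member, N9-C2 at the transition state of the trifluoroacetyl member, 2.27 Å, is longer than N8-C5, 2.10 Å. Within the 4-fluorophenyl member, N9-C2 at the transition state of the 4-fluorophenyl member, 2.30 Å, is longer than N8-C5, 2.05 Å. N8-C5 sits at the other end of the chain, and the two members can be compared there directly: N8-C5 at the transition state of the 4-fluorophenyl member, 2.05 Å, is shorter than that bond at the transition state of the trifluoroacetyl member, 2.10 Å.

Next comes the progress of the two new bonds. By bond order is meant the Wiberg bond order in the IAO basis, at B3LYP-D3(BJ)/def2-SVP. In those terms, the two members are about the same in the share of its change in bond order that N8-C5 has made and the share of its change in bond order that N9-C2 has made, all at the transition state. As for the position on the path, the transition state is early in both members.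

The step ends in the ring of each product, and the reaction energy in electronic energy between the separate, relaxed molecules of the two sides at ωB97M-V/def2-TZVP//B3LYP-D3(BJ)/def2-SVP in the gas phase for the trifluoroacetyl member, -63.2 kcal/mol, is lower than that for the 4-fluorophenyl member, -60.8 kcal/mol. For comparison with the gap above, the barrier in electronic energy above the separated molecules at B3LYP-D3(BJ)/def2-SVP in the gas phase for the trifluoroacetyl member, 8.3 kcal/mol, is lower than that for the 4-fluorophenyl member, 11.9 kcal/mol.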